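A: Take `O=Cc1ccccc1[C:8]1=[CH:6][C:1](=[O:3])[C:2](=[O:4])[O:7]1>>O=Cc1ccccc1[C:8]([CH:6]=[C:1]=[O:3])=[O:7].[C-:2]#[O+:4]`. Two bonds have to break, O7-C2 and C2-C1, and nothing new has to be joined.

B: Where do those two bonds sit in `O=Cc1ccccc1C1=CC(=O)C(=O)O1`?

A: In the five-membered ring, which runs O7, C8, C6, C1, C2 and back to O7. C2 is the atom they share: it stands between O7 and C1 and carries O4 as a carbonyl oxygen.

B: So once both are gone, C2 has only O4 left.

A: Yes. C2 and O4 leave as carbon monoxide, `[C-:2]#[O+:4]`, and C2-O4 rises to a triple bond.

B: What remains of the ring?

A: An open chain, `[O:3]=[C:1]=[CH:6][C:8](=[O:7])c1ccccc1C=O`. O7 now has C8 as its one partner, and O7-C8 rises to a double bond, so C8 becomes a ketone carbon. In the ring C8 and C6 were doubly bonded; C6-C8 drops to a single bond. C1 has lost C2, and C1-C6 rises to a double bond. That makes C6, C1 and O3 a ketene unit, with C1 bound to two neighbours, C6 and O3.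

B: Does the other end of the molecule take part?

A: As drawn, it does not. The benzene ring stands on C8, its formyl group sits on the neighbouring ring carbon, and every bond there stays as drawn in `O=Cc1ccccc1C1=CC(=O)C(=O)O1`.

B: So one molecule goes in and two come out. How high is the pass between them?

A: No structure was relaxed in a solvent: each number there rests on single points at the gas-phase geometries and is set against the gas phase; energies are electronic, at B3LYP-D3(BJ)/def2-SVP, the barrier counted from the minimum at the reactant end of the path; 0.5 kcal/mol or less counts as about the same. The calculation finds a barrier of 27.6 kcal/mol in the gas phase.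

B: The end of that path on the reactant side is the intact ring, with O7-C2 and C2-C1 both in place.

A: In the conductor-like model acetonitrile raises the barrier by 3.1 kcal/mol and toluene raises it by 1.6 kcal/mol.

B: In SMD acetonitrile raises the barrier by 4.5 kcal/mol and toluene raises it by 2.9 kcal/mol.

A: Between the conductor-like model and SMD the barrier differs most for acetonitrile: by 1.4 kcal/mol, SMD's being the higher.

B: Charges are IAO charges.

A: The labelled atoms are O7, C8, C6, C1 and C2 of the five-membered ring as drawn in `O=Cc1ccccc1[C:8]1=[CH:6][C:1](=[O:3])[C:2](=[O:4])[O:7]1`, with O3 on C1 and O4 on C2: O7-C2 and C2-C1 break, O7-C8 and C1-C6 rise to a double bond, C2-O4 rises to a triple bond, C6-C8 drops to a single bond, and C1-O3 is drawn double on both sides.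

B: The labelled atoms bear about as much charge, whatever its sign, at the transition state as at the reactant end of the path.

A: Take 100 steps computed alike whose labelled atoms bear about as much charge, signs aside, at the transition state: acetonitrile in the conductor-like model lowers the barrier in 51 of them, leaves it about the same in 33 and raises it in 16; this step is among the 16 with the higher barrier; in SMD acetonitrile raises this step's barrier.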